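For the reaction `O=c1o[cH:4][cH:2][c:6](C(F)(F)F)[cH:8]1.CO[C:1]#[C:5]C>>CO[C:1]1=[C:5](C)[C@@H:4]2OC(=O)[C@H:8]1[C:6](C(F)(F)F)=[CH:2]2`, where on the path between its two ends does the saddle point lie, and where does this step stand among the others of its class?

Two bonds have to be made, C8-C1 and C4-C5, and none has to be broken. The step drawn here, read from left to right, is a Diels-Alder reaction of a 2-pyrone with an alkyne.

The four reacting atoms of the diene lie in the ring of the pyrone `O=c1[cH:8][c:6](C(F)(F)F)[cH:2][cH:4]o1`, a six-membered ring of five carbons and one oxygen. Read around that ring, the carbonyl carbon is joined to C8, C8 to C6, C6 to C2, C2 to C4, and C4 to the ring oxygen, which closes back onto the carbonyl carbon. In a drawing with alternating bonds, C8-C6 and C2-C4 are the double bonds of the diene, and C6-C2 is the single bond between them. C6-C2 rises to a double bond in the product, while C8-C6 and C2-C4 each drop to a single bond.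

C6 bears the trifluoromethyl group. C8 bears one hydrogen and is the ring neighbour of the carbonyl carbon. C4 bears one hydrogen and is bonded to the ring oxygen. C2 bears one hydrogen.

The other reactant, `C[C:5]#[C:1]OC`, is an alkyne with different groups on its two carbons: C1 bears the methoxy group and C5 the methyl group. C1-C5 is the triple bond, and it drops to a double bond in the product.

The two ends of the diene are paired with the alkyne carbons in one particular way. C8, the neighbour of the carbonyl carbon, is joined to C1, the carbon with the methoxy group. C4, the neighbour of the ring oxygen, is joined to C5, the carbon with the methyl group.

The product `CO[C:1]1=[C:5](C)[C@H:4]2[CH:2]=[C:6](C(F)(F)F)[C@@H:8]1C(=O)O2` is a bicyclic compound with C4 and C8 as its bridgeheads. Three bridges of two atoms each run between them. One is C2 and C6, with the trifluoromethyl group on C6. One is C1 and C5, with the methoxy group on C1 and the methyl group on C5. The third is the ring oxygen with the carbonyl carbon, so the ester group of the pyrone remains in the product as a bridge.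

How far a bond has come means the share that it has made of its change in Wiberg bond order between the path's two ends; energies are electronic, at B3LYP-D3(BJ)/def2-SVP, in the gas phase, counted from the complex of the two partners. The barrier comes to 26.9 kcal/mol, the reaction energy to -36.0 kcal/mol. The saddle point has C8-C1 at 2.24 Å (bond order 0.29) and C4-C5 at 2.28 Å (bond order 0.30). 30%: so far, on the mean, the two forming bonds have come at the saddle point; over 157 steps of the class, computed alike, the median is 33%, and the middle eight tenths run from 31% to 35%: this step lies at the lower edge of that span, within a point of its end. These steps split at their median reaction energy, -31.9 kcal/mol: the more downhill half has its saddle points at a median of 32%, the other half at 34%: in this class the bonds have come less far at the saddle points of the more downhill steps; this step is of the more downhill half. Its class beside two others computed alike, in the order of their median reaction energies; each gives that median and the median of how far the bonds have come at the saddle points: 244 steps of the kind a [4+2] cycloaddition of an alpha-oxoketene with an alkyne to a 4H-pyran-4-one: -58.4 kcal/mol, 24%; this step's own class, 157 steps: -31.9 kcal/mol, 33%; 60 steps of the kind a four-centre elimination of a hydrogen halide: +14.1 kcal/mol, 50%. In this step's class the bonds have come within 2 points of the class's median in eight of ten or more of the steps: so much to allow for on a next step of the class; less far the more downhill that next step is.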